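On seeing `C[Si](C)(C)[c:8]1[cH:7][cH:5]oc(=O)[cH:3]1.Br[C:9]#[CH:1]>>C[Si](C)(C)[C:8]1=[CH:7][C@@H:5]2OC(=O)[C@H:3]1[CH:1]=[C:9]2Br` the forecaster thought that the ring carbons from C3 through C8 and C7 to C5 would act as a four-carbon diene and that the alkyne would be the two-carbon partner. As drawn, from left to right, this step is a Diels-Alder reaction of a 2-pyrone with an alkyne. Partner A is `C[Si](C)(C)[c:8]1[cH:7][cH:5]oc(=O)[cH:3]1`, which bears C3, C5, C7 and C8, and partner B is `[CH:1]#[C:9]Br`, which bears C1 and C9.

Now the drawing itself. Two bonds form, C3-C1 and C5-C9. C5 carries the ring oxygen and C3 is joined to the carbonyl carbon. C8 bears the trimethylsilyl group, C7 sits between C8 and C5, and C9 bears the bromine while C1 keeps its hydrogen. In the product C8-C7 and C1-C9 are drawn double, C3-C8 and C7-C5 are drawn single, and the ring oxygen and the carbonyl carbon link C5 and C3 as a bridge. C3 and C5 are drawn there as stereocentres.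

The forecaster mistakenly reasoned that the ring oxygen would make C5 the electron-rich terminus and that the ring carbonyl would make C3 the electron-poor one, when in fact these groups make C3 the rich end and C5 the poor one. It reasoned that the bromine would make C9 the more electrophilic alkyne carbon and that C1 would be the poorer acceptor. It pictured the supposedly rich C5 meeting C9 and the supposedly poor C3 meeting a plain alkyne carbon. The two lengths at the saddle point should differ for that reason, with C5-C9 the shorter and C3-C1 the longer.

The forecaster thought the barrier should carry two costs. It reasoned that the ring would lose its delocalization on reaction and that the alkyne would be a stiff, poorly polarized partner. Both should push the barrier up from the complex of the partners. The forecaster reasoned that the lost delocalization would be balanced against the strong bicyclic lactone formed at the end. The saddle should then lie midway along the path, neither early nor late.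

On to the calculation. What does the saddle point look like? The optimised structure has a single imaginary frequency of 487i cm-1, and the path runs in one stage. C3-C1 makes up 39% of the stretching of the two forming bonds in the imaginary mode, and C5-C9 makes up 61% of the stretching of the two forming bonds in the imaginary mode.

Lengths come next, one forming bond at a time. Now C3-C1. The saddle point shows a C3-C1 distance of 2.28 Å at the transition state. The forecast of 2.35 Å for C3-C1 is 0.07 Å longer than the calculated value and counts as a hit. Then C5-C9, the other forming bond. For this one the calculation has a C5-C9 distance of 2.26 Å. The forecast of 2.15 Å for C5-C9 is 0.11 Å shorter than the calculated value and counts as a hit. Side by side, C3-C1 at the transition state, 2.28 Å, and C5-C9, 2.26 Å, are about the same. For scale, the path ends with a C3-C1 distance of 1.52 Å at the product end of the path and a C5-C9 distance of 1.52 Å.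

How far have the new bonds come at the saddle point? By bond order is meant the Wiberg bond order in the IAO basis, by charge the IAO charge, at B3LYP-D3(BJ)/def2-SVP. The two new bonds carry a bond order of 0.30 for C3-C1 at the transition state and a bond order of 0.30 for C5-C9. Along the old ring the saddle point shows a bond order of 1.41 for C8-C7, a bond order of 1.40 for C3-C8 and a bond order of 1.40 for C7-C5. The old triple bond shows a bond order of 2.46 for C1-C9. As for progress, C3-C1 stands at 31% of its change in bond order, and C5-C9 stands at 30% of its change in bond order. C3-C1 and C5-C9 are about equally far along at the transition state. On average the two forming bonds stand at 30% of their change in bond order at the transition state. Now the place of the saddle on the path. The blind forecast that the transition state would be central does not hold: the saddle point is early.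

Which way does charge move? Partner A has given up 0.07 e of charge at the transition state, and partner B has taken up 0.07 e of charge at the transition state. On the frontier orbitals, the gap from the HOMO of partner B to the LUMO of partner A at B3LYP-D3(BJ)/def2-SVP, 5.6 eV, is smaller than the gap from the HOMO of partner A to the LUMO of partner B at B3LYP-D3(BJ)/def2-SVP, 6.5 eV.

The energy comes last in these notes, one quantity at a time. Barriers are counted from the complex of the two partners; unless something else is named they are given in electronic energy, in the gas phase, at ωB97X-D/def2-TZVP//B3LYP-D3(BJ)/def2-SVP. Over the whole step the calculation has a reaction energy in electronic energy between the minima at the two ends of the path at ωB97X-D/def2-TZVP//B3LYP-D3(BJ)/def2-SVP in the gas phase that comes to -40.8 kcal/mol. Next, the parts of the climb. The electronic distortion energy of partner B at B3LYP-D3(BJ)/def2-SVP in the gas phase, 14.5 kcal/mol, is smaller than that of partner A, 16.4 kcal/mol. The 16.4 kcal/mol of electronic energy to distort partner A, the 14.5 kcal/mol of electronic energy to distort partner B and the electronic interaction energy of -13.5 kcal/mol between them add up to the barrier of 17.4 kcal/mol in electronic energy above the separated molecules at B3LYP-D3(BJ)/def2-SVP in the gas phase. Back at the complex of the two partners, the calculation arrives at a barrier in electronic energy above the complex of the two partners at ωB97X-D/def2-TZVP//B3LYP-D3(BJ)/def2-SVP in the gas phase that comes to 29.1 kcal/mol. The blind forecast of 26.0 kcal/mol for the barrier in electronic energy above the complex of the two partners at ωB97X-D/def2-TZVP//B3LYP-D3(BJ)/def2-SVP in the gas phase lies 3.1 kcal/mol under the calculated value.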